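The question is which bonds change in the step `COC(=O)[C:9]1([C:6](=O)[N:4]=[N+:7]=[N-:3])CCCC1>>COC(=O)[C:9]1([N:4]=[C:6]=O)CCCC1.[N:7]#[N:3]`, and where this step stands within its class.

The step drawn here, read from left to right, is a Curtius rearrangement.

C9 is a ring atom, bonded to two ring methylene carbons, to the carbonyl carbon of a methyl ester group and to C6. C6 is the carbonyl carbon of an acyl azide group: it holds a doubly bonded oxygen and N4. N4 heads the azide chain of N4, N7 and N3, drawn with double bonds N4-N7 and N7-N3, a positive formal charge on N7 and a negative one on N3. The ring of the reactant has five carbons. The left side is this one molecule. The right side holds two molecules: an isocyanate, whose nitrogen N4 stands on C9, and dinitrogen, made of N7 and N3. C9-N4 forms, a bond absent on the left. C9-C6 breaks, and C9 passes from C6 to N4. N4-N7 breaks as well, which parts N7 and N3 from N4. C6-N4 rises to a double bond. N7-N3, drawn double on the left, is a triple bond on the right. Every atom on the right is drawn neutral.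

Each reaction energy is taken between the separate, relaxed molecules of the two sides; the two levels differ in how the energy is computed, not in the structures: the geometries are those of B3LYP-D3(BJ)/def2-SVP; the comparison is of electronic energies in the gas phase.

At B3LYP-D3(BJ)/def2-SVP this step's reaction energy is -44.6 kcal/mol; at ωB97M-V/def2-TZVP it is -54.4 kcal/mol; the shift is -9.8 kcal/mol.

Among the 224 steps counted for this class, the shift has its median at -9.1 kcal/mol; -9.6 kcal/mol to -8.6 kcal/mol holds eight of ten; this step, one of those counted, lies under that span.

For a further step in this class, the estimate of the reaction energy at ωB97M-V/def2-TZVP is the value at B3LYP-D3(BJ)/def2-SVP less 9.1 kcal/mol, give or take 0.5 kcal/mol (how far that span reaches from its median); it is the shift's spread that the margin measures: how near either level comes to the true value is another matter.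

This step by the rule: -44.6 kcal/mol less 9.1 kcal/mol comes to -53.7 kcal/mol, where ωB97M-V/def2-TZVP gives -54.4 kcal/mol, 0.7 kcal/mol away, outside the margin.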